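Notes to self on the carbon dioxide insertion, `C[NH:1][C:9]1=CC1.O=[C:4]=[O:2]>>C[NH:1][C:4](=O)[O:2][C:9]1=CC1`. Start with what is drawn. In `C[NH:1][C:9]1=CC1` the nitrogen N1 carries a methyl group, one hydrogen and the ring carbon C9. C9 belongs to a three-membered carbon ring and is one end of that ring's double bond. The partner `O=[C:4]=[O:2]` is linear as drawn, with C4 doubly bonded to two oxygens, one of them O2. In the product `C[NH:1][C:4](=O)[O:2][C:9]1=CC1` the unit of C4 and O2 stands between N1 and C9. Reading the two sides against each other: C4-N1 forms, C9-O2 forms, N1-C9 breaks. C4-O2 is drawn double on the left and drops to a single bond on the right. The other oxygen on C4 stays doubly bonded, and the methyl group and the ring carbons other than C9 keep their neighbours. The reacting atoms N1, C4, O2 and C9 form a ring of four atoms at the transition state.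

What would one expect with no numbers at hand? The forecaster reasoned that a carbon atom handed over between two heteroatoms inside so small a cycle should be costly. It thought that a trigonal carbon should migrate less easily than a hydrogen. The forecaster argued that the lone pair on N1 is conjugated with the ring double bond, so that N1-C9 should be stronger than in an ordinary amine and N1 should be a weaker nucleophile. The forecaster therefore expected a high barrier. On the sequence, the forecaster pictured the contact of N1 with C4 as the natural leading motion, and it reasoned that C9 would start to leave N1 only once that contact existed. The forecaster assumed that breaking a strong bond should put the transition state on the product side, so it expected a late one. The forecaster concluded that addition and migration, separated along a single ascent, should give the path two stages.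

Now walk the path. Conventions, so I do not mix them up afterwards: barriers are counted from the complex of the two partners; unless something else is named they are given in electronic energy, in the gas phase, at B3LYP-D3(BJ)/def2-SVP; bond orders are Wiberg bond orders in the IAO basis. Look at the reactant end, at the distances from C4 to N1 and from C9 to O2, with the old bond at N1 beside them: 2% into the stretch of the path in which the bonds change, the electronic energy at B3LYP-D3(BJ)/def2-SVP in the gas phase stands at 11.2 kcal/mol above the complex of the two partners; C4-N1 is 2.15 Å long (bond order 0.15), C9-O2 is 2.50 Å long (0.01), N1-C9 is 1.37 Å long (1.11).

Next question: how high is the top? For the climb the calculation gives a barrier in electronic energy above the complex of the two partners at B3LYP-D3(BJ)/def2-SVP in the gas phase that comes to 62.3 kcal/mol. A single point on the same geometry yields a barrier in electronic energy above the complex of the two partners at ωB97M-V/def2-TZVP//B3LYP-D3(BJ)/def2-SVP in the gas phase that comes to 61.1 kcal/mol. As for the height, the blind forecast of 43.0 kcal/mol for the barrier in electronic energy above the complex of the two partners at B3LYP-D3(BJ)/def2-SVP in the gas phase came out 19.3 kcal/mol too low.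

Where on the path does that top sit? The transition state lies at 49% of the stretch of the path in which the bonds change. The blind forecast that the transition state would be late does not hold: judged by how far the bond changes have come, the transition state is central.

Which bond goes when? On the sequence of the bonds at N1, the forecast that C4-N1 would change before N1-C9 along the path stays open: the calculation does not settle it. Regarding the shape of the path, the forecast that the path would run in two stages does not hold: along the path the bonds change in one stage.

Finally the product end, where the thing to check is the same three contacts around C9 and N1: 100% into the stretch of the path in which the bonds change, the electronic energy at B3LYP-D3(BJ)/def2-SVP in the gas phase stands at 29.1 kcal/mol above the complex of the two partners; C4-N1 is 1.40 Å long (bond order 1.07), C9-O2 is 1.36 Å long (1.00), N1-C9 is 2.56 Å long (0.01).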